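What sits on the reacting atoms of `O=[N+]([O-])c1cccc([C@:5]2(C(F)(F)F)[CH2:1][C:2](=O)[O:3]2)c1`? C5 bears a trifluoromethyl group and a phenyl ring that carries a nitro group meta to C5, and it holds no hydrogen. Its neighbours in the ring are C1, a methylene carbon with two hydrogens, and O3, the ring oxygen. C2 is the carbonyl carbon, joined to C1 and to O3 and carrying the exocyclic oxygen. These four atoms, C1, C2, O3 and C5, make up a four-membered ring.

What does the reaction look like from end to end? As drawn it is `O=[N+]([O-])c1cccc([C@:5]2(C(F)(F)F)[CH2:1][C:2](=O)[O:3]2)c1>>O=[C:2]=[O:3].O=[N+]([O-])c1cccc([C:5](C(F)(F)F)=[CH2:1])c1`. As drawn, from left to right, this step is a loss of carbon dioxide from a beta-lactone ([2+2] cycloreversion to an alkene).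

Which bonds of the ring break? C1-C2 breaks, and C5-O3 breaks. These are two of the four ring bonds, and they lie opposite each other.

What becomes of the other two ring bonds? C1-C5 rises to a double bond, the carbon-carbon double bond of `[CH2:1]=[C:5](c1cccc([N+](=O)[O-])c1)C(F)(F)F`, with C1 as its methylene end. O3-C2 rises to a double bond, and with the exocyclic oxygen on the same carbon this gives `O=C=O`, carbon dioxide.

Is a stereocentre left at the end? C5 is drawn as a stereocentre in the reactant, and the alkene has none.

The zero of every barrier is the reactant at its lowest located minimum; no structure was relaxed in a solvent model: each such model acts on the gas-phase geometries as they are; all barriers rest on electronic energies from B3LYP-D3(BJ)/def2-SVP. For this step the calculation gives a barrier of 39.8 kcal/mol in the gas phase and of 38.2 kcal/mol in a conductor-like polarizable continuum model of toluene; the shift with the change of medium is -1.6 kcal/mol. Across the 172 steps counted in this class, the shifts centre on a median of -2.1 kcal/mol, with eight of ten inside -3.5 kcal/mol to -0.3 kcal/mol; this step, itself counted, lies within that span. Should a further step of the class come up, its barrier in the gas phase less 2.1 kcal/mol stands for the one in the conductor-like model of toluene; the margin on that is 1.8 kcal/mol, the farthest that the span runs from its median; the margin is as wide as the shift scatters in the class and says nothing of a model's accuracy; the margin of this class is larger than half of its median shift (1.8 kcal/mol against 2.1 kcal/mol): in eight of ten counted steps the barrier shifts the same way, by -3.5 kcal/mol at one end and -0.3 kcal/mol at the other. For the step at hand, 39.8 kcal/mol less 2.1 kcal/mol gives 37.7 kcal/mol; in the conductor-like model of toluene the calculation finds 38.2 kcal/mol, and that leaves 0.5 kcal/mol, inside the margin; without the 2.1 kcal/mol of the rule the gap is 1.6 kcal/mol. B3LYP-D3(BJ)/def2-SVP puts this step's gas-phase barrier too low: on the same geometries ωB97M-V/def2-TZVP gives 47.6 kcal/mol.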